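I start with the bare structures, as the forecaster did: `N[O:2][CH3:3].N/[N:5]=[CH:7]\N>>N[N:5]([CH:7](N)[O:2]N)[CH3:3]`. Partner A is `[CH3:3][O:2]N`, which bears O2 and C3, and partner B is `N/[CH:7]=[N:5]\N`, which bears N5 and C7. The forecaster thought of one concerted four-centre rearrangement. I read the drawing. C3 is the methyl carbon on O2. O2, N5 and C7 each bear one amino group. Two bonds form, C3-N5 and O2-C7. C3-O2 breaks. C7-N5 drops to a single bond. At the transition state the reacting atoms C3, O2, C7 and N5 form a ring of four atoms.

Now the reasoning from there. The methyl carbon would leave O2 and pass over to N5. O2 would bond to C7 in the same motion. The forecaster reasoned that the ring would hold the angle at C3 away from the line a methyl transfer would want. It argued that one motion would have to break a carbon-oxygen single bond and a pi bond at once. The forecaster judged that the amino groups would give some help. It concluded that the barrier would still stay in the range of forbidden-looking four-centre shifts. For the geometry, the forecaster pictured the methyl roughly midway between O2 and N5. C3-O2 should be strongly stretched. The forecaster reasoned that addition to C7 would trail the methyl motion. It expected O2-C7 to be similarly long. The saddle point should sit near the middle of the path.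

I turn to the calculation. The path runs in one stage. The saddle point carries a single imaginary frequency of 538i cm-1. I take the breaking bond. The path opens with a C3-O2 distance of 1.41 Å at the reactant end of the path, and the saddle point has a C3-O2 distance of 2.02 Å at the transition state. The forecast of 2.00 Å for C3-O2 is 0.02 Å shorter than the calculated value and counts as a hit. I go on to the bond from oxygen to the imine carbon. The optimised structure has an O2-C7 distance of 1.66 Å. The forecast of 1.95 Å for O2-C7 is 0.29 Å longer than the calculated value. The third bond comes in with a C3-N5 distance of 2.31 Å.

Distances alone leave me short of a verdict on position, so I want bond orders. The bond orders are of Wiberg's kind, in the IAO basis and the charges are IAO charges, at B3LYP-D3(BJ)/def2-SVP. The saddle point shows a C3-O2 bond order of 0.39 at the transition state, an O2-C7 bond order of 0.58 and a C3-N5 bond order of 0.42. The drawn double bond stands at a C7-N5 bond order of 1.25. C3-O2 has covered 61% of the way to its product bond order. O2-C7 has covered 64% of the way to its product bond order. C3-N5 has covered 42% of the way to its product bond order. By these bond orders, the guess that addition to C7 would trail the methyl motion does not hold. On average the three forming and breaking bonds stand at 55% of their change in bond order. On the place of the saddle point along the path, the blind forecast that the transition state would be central holds: the saddle point is central.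

Which orbital pair lies closer? The gap from the HOMO of partner A to the LUMO of partner B at B3LYP-D3(BJ)/def2-SVP, 8.0 eV, is larger than the gap from the HOMO of partner B to the LUMO of partner A at B3LYP-D3(BJ)/def2-SVP, 6.6 eV.

Energies come next. The level is ωB97M-V/def2-TZVP//B3LYP-D3(BJ)/def2-SVP in the gas phase and the energies are given in electronic energy, unless something else is named; a barrier is counted from the complex of the two partners. What does bending the partners cost? The electronic distortion energy of partner A at B3LYP-D3(BJ)/def2-SVP in the gas phase, 65.3 kcal/mol, is larger than that of partner B, 15.0 kcal/mol. Against that stands an electronic interaction energy of -8.8 kcal/mol between the two distorted partners at the transition state at B3LYP-D3(BJ)/def2-SVP in the gas phase. Between the two ends of the path I find a reaction energy in electronic energy between the minima at the two ends of the path at ωB97M-V/def2-TZVP//B3LYP-D3(BJ)/def2-SVP in the gas phase that comes to -4.5 kcal/mol.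

Now the climb itself. On the geometries optimised at B3LYP-D3(BJ)/def2-SVP, the saddle point's and those of the minima on both sides, the barrier in electronic energy above the complex of the two partners in the gas phase comes to 82.5 kcal/mol at B3LYP-D3(BJ)/def2-SVP, 88.8 kcal/mol at M06-2X/def2-TZVP and 85.7 kcal/mol at ωB97M-V/def2-TZVP. The blind forecast of 52.0 kcal/mol for the barrier in electronic energy above the complex of the two partners at ωB97M-V/def2-TZVP//B3LYP-D3(BJ)/def2-SVP in the gas phase lies 33.7 kcal/mol under the calculated value.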